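Bonds first, and I want the drawing in front of me: `COC(=O)Oc1cc(C)[c:8]([N:9]=[N+:6]=[N-:3])[n:2]c1>>COC(=O)Oc1cc(C)[c:8]2[n:2](c1)[n:3][n:6][n:9]2`. One bond has to be made: N2-N3. None has to be broken. N2 is the ring nitrogen bonded to C8. N3 is the terminal nitrogen of the azide chain, which runs from C8 through N9 and N6. The reactant carries a formal positive charge on N6 and a formal negative charge on N3. The product as drawn carries neither. Its new five-membered ring is fused to the six-membered ring, and the shared edge is the link between C8 and N2. The methyl group and the methyl carbonate group appear on both sides unchanged. As drawn, from left to right, this step is an azide-tetrazole ring closure.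

Now I fix the geometries. The saddle point and the minima on both sides were optimised at B3LYP-D3(BJ)/def2-SVP, in the gas phase. Every other level is a single point on those geometries. What does each of those levels do to the barrier? How high is the barrier at each one? And which sign does the reaction energy take at each?

I need my convention in place before any energy. What follows is electronic energy at B3LYP-D3(BJ)/def2-SVP in the gas phase, with each barrier counted from the reactant at its lowest located minimum, wherever nothing else is named.

I take the shifts now, and I start with the dispersion term. At B3LYP-D3(BJ)/def2-SVP, in electronic energy, the D3(BJ) dispersion term moves the barrier, counted from the reactant at its lowest located minimum, by 0.5 kcal/mol: the two values count as about the same. Next I swap the basis set and leave everything else in place. Set against B3LYP-D3(BJ)/def2-SVP, B3LYP-D3(BJ)/6-31G(d)//B3LYP-D3(BJ)/def2-SVP lowers the barrier, counted from the reactant at its lowest located minimum, by 2.4 kcal/mol; both barriers are in electronic energy in the gas phase. Then I change the functional and return to the basis set I began with. Set against B3LYP-D3(BJ)/def2-SVP, ωB97X-D/def2-SVP//B3LYP-D3(BJ)/def2-SVP raises the barrier, counted from the reactant at its lowest located minimum, by 1.6 kcal/mol; both barriers are in electronic energy in the gas phase. Now I change the functional and the basis set in one move. Set against B3LYP-D3(BJ)/def2-SVP, M06-2X/6-311+G(d,p)//B3LYP-D3(BJ)/def2-SVP raises the barrier, counted from the reactant at its lowest located minimum, by 2.7 kcal/mol; both barriers are in electronic energy in the gas phase.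

That settles the shifts. I turn to the barriers themselves and keep the same order. My anchor is a barrier that comes to 20.1 kcal/mol above the reactant at its lowest located minimum, in electronic energy at B3LYP-D3(BJ)/def2-SVP in the gas phase. With the dispersion term left out, I write down a barrier that comes to 20.6 kcal/mol above the reactant at its lowest located minimum, in electronic energy at B3LYP/def2-SVP//B3LYP-D3(BJ)/def2-SVP in the gas phase. The swapped basis set leaves me with a barrier that comes to 17.7 kcal/mol above the reactant at its lowest located minimum, in electronic energy at B3LYP-D3(BJ)/6-31G(d)//B3LYP-D3(BJ)/def2-SVP in the gas phase. The next functional carries a barrier that comes to 21.7 kcal/mol above the reactant at its lowest located minimum, in electronic energy at ωB97X-D/def2-SVP//B3LYP-D3(BJ)/def2-SVP in the gas phase. My final entry is a barrier that comes to 22.8 kcal/mol above the reactant at its lowest located minimum, in electronic energy at M06-2X/6-311+G(d,p)//B3LYP-D3(BJ)/def2-SVP in the gas phase.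

Now the other end of the path. Where does the product lie against the reactant? I walk through the levels in that order once again. I start from a 0.5 kcal/mol reaction energy between the reactant and the product, each at its lowest located minimum, in electronic energy at B3LYP-D3(BJ)/def2-SVP in the gas phase. Then I note a 1.0 kcal/mol reaction energy between the reactant and the product, each at its lowest located minimum, in electronic energy at B3LYP/def2-SVP//B3LYP-D3(BJ)/def2-SVP in the gas phase. Next comes a -2.6 kcal/mol reaction energy between the reactant and the product, each at its lowest located minimum, in electronic energy at B3LYP-D3(BJ)/6-31G(d)//B3LYP-D3(BJ)/def2-SVP in the gas phase. After that I have a -3.7 kcal/mol reaction energy between the reactant and the product, each at its lowest located minimum, in electronic energy at ωB97X-D/def2-SVP//B3LYP-D3(BJ)/def2-SVP in the gas phase. I end on a -2.8 kcal/mol reaction energy between the reactant and the product, each at its lowest located minimum, in electronic energy at M06-2X/6-311+G(d,p)//B3LYP-D3(BJ)/def2-SVP in the gas phase.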